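`N[C:7](N)([C-:8]=[NH2+:3])[C:5](=O)O`

I start with the ring. Three carbons make it: C5, C7 and C8. C7 and C8 are bonded to each other at both ends of the reaction, and C5 is the atom that changes its partner.

Here is the reactant, with labels: `N[C:7](N)([C-:8]=[NH2+:3])[C:5](=O)O`. C7 carries two amino groups, the carboxyl carbon C5, and C8. C8 is drawn with a negative formal charge. It is double-bonded to N3, and N3 is drawn with a positive formal charge.

Here is the product: `N[C:7](N)=[C:8]([C:5](=O)O)[NH2:3]`. Now C5 sits on C8. No formal charges are drawn any more.

I list the changes. C5-C8 forms. C5-C7 breaks. C8-N3 drops to a single bond. C8-C7 rises to a double bond. So the carboxyl group as a whole moves from one carbon to its neighbour, and the ring of three atoms is the place where that happens.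

What is open? Where on the path does the transition state lie? How high is it? Does the carboxyl carbon let go of its old partner and take the new one in the same motion, or one after the other?

I need conventions before any number. For the bonds, the bond orders are of Wiberg's kind, in the IAO basis. For the energies, unless something else is named, an energy here is an electronic energy at B3LYP-D3(BJ)/def2-SVP in the gas phase, and a barrier is counted from the minimum at the reactant end of the path.

I walk from the reactant end. The location comes out of the calculation directly: the transition state comes at 21% of the stretch of the path in which the bonds change. For the height of that saddle point the calculation gives a barrier of 17.1 kcal/mol in electronic energy above the minimum at the reactant end of the path at B3LYP-D3(BJ)/def2-SVP in the gas phase. A second functional on the same geometry gives a barrier of 21.0 kcal/mol in electronic energy above the minimum at the reactant end of the path at ωB97M-V/def2-TZVP//B3LYP-D3(BJ)/def2-SVP in the gas phase.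

Now I look at C5 itself, held between two carbons. How do the two distances and the two bond orders stand against each other close to the top? The calculation finds that at 25% of the stretch of the path in which the bonds change the electronic energy at B3LYP-D3(BJ)/def2-SVP in the gas phase is 16.2 kcal/mol above the minimum at the reactant end of the path, with C5-C8 at 1.78 Å (bond order 0.60), C5-C7 at 1.82 Å (0.44).

I note both pairs of values and move on. The next thing to check is the side beyond the top. Is anything still there between C5 and its old partner? What has become of the new bond? Where is the energy relative to the start? The calculation finds that at 75% of that stretch the energy is -17.4 kcal/mol, with C5-C8 at 1.47 Å (bond order 1.06), C5-C7 at 2.24 Å (0.07).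

One question is left, the one on sequence. I have two bonds at one migrating carbon, and I want a verdict that covers the whole path. On this the calculation is plain: along the path C5-C8 and C5-C7 change together.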